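Look at the reaction as drawn, and start with the groups at the reacting atoms: `c1ccc([N-:7][N+:9]#[CH:2])cc1.c1coc([C:4]#[N:8])n1>>c1ccc(-[n:7]2[n:9][cH:2][n:8][c:4]2-c2ncco2)cc1`. The step drawn here, read from left to right, is a 1,3-dipolar cycloaddition of a nitrile imine to a nitrile. What sits on the left-hand molecule? You have a chain of three atoms: N7, N9 and C2. N7 carries the phenyl ring and the formal negative charge, N9 carries the formal positive charge, and C2 carries a single hydrogen. C2-N9 is drawn as a triple bond. And the partner? It is an oxazole ring with a cyano group on the ring carbon between the ring oxygen and the ring nitrogen. The cyano carbon is C4 and the cyano nitrogen is N8, joined by the triple bond N8-C4. C4 bears the oxazole ring, while N8 has no substituent. Which bonds must form? There are two. C2-N8 joins the hydrogen-bearing end of the chain to the cyano nitrogen, and N7-C4 joins the phenyl-bearing end to the cyano carbon. What becomes of the two triple bonds? Each of them, C2-N9 and N8-C4, gives way to a ring bond of the product, and the formal charges on N7 and N9 are gone. What is new in the product? You now have a five-membered triazole ring of three nitrogens and two carbons, in which N7 bears the phenyl ring, C2 the hydrogen and C4 the oxazole ring. The geometries come from B3LYP-D3(BJ)/def2-SVP; the barriers, electronic energies in the gas phase, count from the separated molecules. 3.8 kcal/mol at B3LYP-D3(BJ)/def2-SVP, 6.3 kcal/mol at B3LYP-D3(BJ)/def2-TZVP: this step's barrier moves by +2.5 kcal/mol between the two. Of its class 39 steps are computed alike: for them that move has a median of +3.6 kcal/mol, and eight of ten lie between +2.6 kcal/mol and +4.2 kcal/mol: this step lies under the lower end of that span. For a next step computed alike expect the barrier at B3LYP-D3(BJ)/def2-TZVP within 1.0 kcal/mol of its barrier at B3LYP-D3(BJ)/def2-SVP plus the class's median: of the steps counted, eight of ten or more bear that out. With nothing added this step's barriers at B3LYP-D3(BJ)/def2-SVP and at B3LYP-D3(BJ)/def2-TZVP lie 2.5 kcal/mol apart; the class's median added gives a sum of 7.4 kcal/mol, 1.1 kcal/mol away: outside the allowance. The 39 steps counted include this step.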